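Start with what is drawn. The reactant `C[C@@:7]1(c2ccc(Br)cc2)[CH2:4][C:8](=O)[O:9]1` is a four-membered ring made of an oxygen, O9, a carbonyl carbon, C8, a methylene carbon, C4, and a fully substituted carbon, C7. C7 carries a methyl group and a para-bromophenyl ring, and it is bonded to the ring oxygen O9. C8 has its carbonyl oxygen outside the ring and sits between C4 and O9. The products are the alkene `[CH2:4]=[C:7](C)c1ccc(Br)cc1` and carbon dioxide, `O=[C:8]=[O:9]`. To get there, C4-C8 breaks and C7-O9 breaks. C4-C7 rises to a double bond, and O9-C8 rises to a double bond.

From the structures alone, a forecaster reasoned that the carbon-oxygen bond at the substituted carbon should be the weaker of the two breaking bonds. It reasoned that stretching this bond would put positive charge on C7, that the aryl ring and the methyl group would steady this charge, and that the carboxylate-like part would take the negative charge. The carbon-carbon bond was expected to give way only once the carbon-oxygen bond was well stretched. The forecaster judged that the transition state would sit in the middle of the path, still ring-like, since the second bond would still have to go. It pictured a flat region between the two scissions, which would give the path a two-stage character. For the barrier, the forecaster argued that alkyl-substituted relatives should set the scale and that the aryl group at C7 should take something off that.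

Now to the calculation. On conventions, the level is B3LYP-D3(BJ)/def2-SVP in the gas phase and the energies are given in electronic energy, unless something else is named; a barrier is counted from the minimum at the reactant end of the path. For reading the bonds, the charges are IAO charges and the bond orders are of Wiberg's kind, in the IAO basis.

Follow the ring from the reactant end and watch the two breaking bonds side by side. The place to stop is the top of the profile, where both ring bonds can be inspected: 55% into the stretch of the path in which the bonds change, the electronic energy at B3LYP-D3(BJ)/def2-SVP in the gas phase stands at 30.7 kcal/mol above the minimum at the reactant end of the path; C4-C8 is 1.70 Å long (bond order 0.67), C7-O9 is 2.28 Å long (0.14). On location, the blind forecast that the transition state would be central holds: judged by how far the bond changes have come, the transition state is central. As to the sequence of the two scissions, the forecast that C7-O9 would change before C4-C8 along the path holds: along the path C7-O9 changes before C4-C8.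

What matters to anyone planning to use this fragmentation is the height of the hill. The path's own profile shows a 30.7 kcal/mol barrier in electronic energy above the minimum at the reactant end of the path at B3LYP-D3(BJ)/def2-SVP in the gas phase. A single-point energy on the same geometries yields a 37.5 kcal/mol barrier in electronic energy above the minimum at the reactant end of the path at ωB97M-V/def2-TZVP//B3LYP-D3(BJ)/def2-SVP in the gas phase. The blind forecast of 28.0 kcal/mol for the barrier in electronic energy above the minimum at the reactant end of the path at B3LYP-D3(BJ)/def2-SVP in the gas phase came out 2.7 kcal/mol too low.

Beyond the top, the thing to look at is whether the two fragments still have any hold on each other through C4-C8. Close to the product end of the bond-changing stretch, 99% into the stretch of the path in which the bonds change, the electronic energy at B3LYP-D3(BJ)/def2-SVP in the gas phase stands at 4.4 kcal/mol above the minimum at the reactant end of the path; C4-C8 is 2.26 Å long (bond order 0.09), C7-O9 is 2.52 Å long (0.01).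

That leaves the form of the profile between these points. The blind forecast that the path would run in two stages does not hold: the path has a single stage.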